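`c1ccc(O[C:6]([CH:8]=[C:7]=[O:2])=[O:4])cc1.COC[CH:10]=[O:1]>>COC[C@@H:10]1[O:4][C:6](Oc2ccccc2)=[CH:8][C:7](=[O:2])[O:1]1`

`c1ccc([C:6]([CH:8]=[C:7]=[O:2])=[O:4])cc1.COC[CH:10]=[O:1]>>COC[C@H:10]1[O:4][C:6](c2ccccc2)=[CH:8][C:7](=[O:2])[O:1]1`

The two reactions shown share their class: either one, taken from left to right as drawn, is a [4+2] cycloaddition of an alpha-oxoketene with a carbonyl compound to a 1,3-dioxin-4-one.

One change between the two: the group on C6 is a phenoxy group in the phenoxy member, attached through its oxygen, and a phenyl group in the phenyl member, attached through a ring carbon. Left-hand side, in both members: two separate molecules. One is the alpha-oxoketene, where C6 carries the changed group and the carbonyl oxygen O4, and C8 bears a hydrogen and a double bond to the ketene carbon C7, which ends in O2. The other is methoxyacetaldehyde, with its carbonyl made up of C10 and O1.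

Right-hand side: one molecule with a six-membered ring. The ring runs C10, O4, C6, C8, C7, O1 and back to C10, with O2 as a carbonyl oxygen on C7 outside the ring. New on the right are O4-C10 and C7-O1, the two bonds that form between the two molecules. No link between two atoms is lost. O4-C6 drops to a single bond, C8-C7 drops to a single bond, C10-O1 drops to a single bond, and C6-C8 rises to a double bond.

The changed group sits on C6 on both sides, directly on an atom whose bonds change: on the left on the carbonyl carbon, on the right on the ring carbon between O4 and C8.

Which member has the lower, that is the more negative, reaction energy is said only for differences above 1.0 kcal/mol; the level B3LYP-D3(BJ)/def2-SVP and electronic energy are common to the four reaction energies; structures are not part of the comparison: reactants and products are the gas-phase ones in both media; for both members the reaction energy is taken between the separate, relaxed molecules of the two sides, right-hand side less left-hand side. Taken in the gas phase, the reaction energy is -23.9 kcal/mol in the phenoxy member's case and -35.2 kcal/mol in the phenyl member's; the difference comes to 11.3 kcal/mol, and the lower value belongs to the phenyl member. In a conductor-like polarizable continuum model of toluene the phenoxy member shows a reaction energy of -23.1 kcal/mol, the phenyl member one of -33.7 kcal/mol; the two differ by 10.6 kcal/mol, with the phenyl member the lower. The difference, the phenyl member's reaction energy less the phenoxy member's, is itself a reaction energy: that of a formal exchange, the phenyl member's reaction run forwards and the phenoxy member's run backwards. The step from the gas phase to the conductor-like model of toluene changes the reaction energy of the phenoxy member by +0.8 kcal/mol and that of the phenyl member by +1.5 kcal/mol; the difference was -11.3 kcal/mol and becomes -10.6 kcal/mol: a change of 0.7 kcal/mol. From 468 reactions of this class 824 pairs were formed and counted: one reaction energy shifts by 0.9 kcal/mol and a pair's difference by 0.3 kcal/mol (median sizes); in eight pairs out of ten the difference changes by 0.6 kcal/mol at most; of 551 pairs with a lower member in the gas phase, that member is still the lower in the conductor-like model of toluene in 524, the other one in none, and the call is too close in 27; this pair was itself counted. Given a further pair from this class, the difference in the gas phase is kept as the estimate in the conductor-like model of toluene, with 0.6 kcal/mol either way covering eight cases out of ten; the ranking is kept in 524 of 551 ranked pairs; single reaction energies are shifted at least twice as much, 0.9 kcal/mol against 0.3 kcal/mol in the median; the accuracy of the continuum model is not what these counts test. For this pair the rule is off by 0.7 kcal/mol, a miss outside the 0.6 kcal/mol that covers eight pairs in ten; the ranking is the same both times: the phenyl member lies lower in the gas phase and in the conductor-like model of toluene.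

How often such an estimate holds was counted on some computed cases of the class; for further cases it may hold less often.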